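When someone quotes the barrier of this step, which number do they mean?

Let us begin with the drawing, since every number belongs to a structure: `N#Cc1cccc(-c2ccc[c:2]([N:5]=[N+:9]=[N-:7])[n:1]2)c1>>N#Cc1cccc(-c2ccc[c:2]3[n:5][n:9][n:7][n:1]23)c1`

C2 of the pyridine ring carries the azide through N5, with N9 in the middle of the chain and N7 at its end. N9 bears the formal positive charge and N7 the formal negative one. N1, the ring nitrogen, sits right beside C2. The carbon on the other side of N1 carries a phenyl ring, and that phenyl ring has a cyano group meta to the bond between the two rings. The new bond is N1-N7. In the product, a five-membered ring of four nitrogens and one carbon shares an edge with the six-membered ring.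

As drawn, from left to right, this step is an azide-tetrazole ring closure.

The forecaster reasoned that the barrier would come mainly from bending the azide and turning it until N7 reached N1. The aryl group near N1 should weaken N1 as a donor and should raise the barrier slightly. The forecaster expected the closed form to lie below the open azide. The new ring should bring stabilisation, but the azide and the pyridine nitrogen would each give something up. The twist forced on the biaryl should also trim that driving force slightly.

We need one convention before any energy: energies are given in electronic energy at ωB97M-V/def2-TZVP//B3LYP-D3(BJ)/def2-SVP in the gas phase, unless something else is named, and a barrier is counted from the reactant at its lowest located minimum. Our starting figure is a barrier of 20.2 kcal/mol in electronic energy above the reactant at its lowest located minimum at ωB97M-V/def2-TZVP//B3LYP-D3(BJ)/def2-SVP in the gas phase. Concerning this climb, the blind forecast of 22.0 kcal/mol for the barrier in electronic energy above the reactant at its lowest located minimum at ωB97M-V/def2-TZVP//B3LYP-D3(BJ)/def2-SVP in the gas phase was 1.8 kcal/mol too high, which counts as a hit.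

Now keep the same saddle point and change the kind of energy. With the zero-point term included, the calculation has a barrier of 19.7 kcal/mol in electronic energy with zero-point energy above the reactant at its lowest located minimum at ωB97M-V/def2-TZVP//B3LYP-D3(BJ)/def2-SVP in the gas phase. Enthalpy comes next, with a barrier of 19.1 kcal/mol in enthalpy above the reactant at its lowest located minimum at ωB97M-V/def2-TZVP//B3LYP-D3(BJ)/def2-SVP in the gas phase.

The free energy of activation is the difference in free energy between the saddle point and the reactant, the quantity that enters the rate of a step.

Its first form is a barrier of 21.0 kcal/mol in free energy (harmonic, 1 atm) above the reactant at its lowest located minimum at ωB97M-V/def2-TZVP//B3LYP-D3(BJ)/def2-SVP in the gas phase. A second form is a barrier of 20.5 kcal/mol in free energy (low modes after Grimme, 1 atm) above the reactant at its lowest located minimum at ωB97M-V/def2-TZVP//B3LYP-D3(BJ)/def2-SVP in the gas phase. The standard state comes last, with a barrier of 21.0 kcal/mol in free energy (harmonic, 1 M) above the reactant at its lowest located minimum at ωB97M-V/def2-TZVP//B3LYP-D3(BJ)/def2-SVP in the gas phase and a barrier of 20.5 kcal/mol in free energy (low modes after Grimme, 1 M) above the reactant at its lowest located minimum at ωB97M-V/def2-TZVP//B3LYP-D3(BJ)/def2-SVP in the gas phase.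

The second thing a quoted barrier depends on is the method, so let us hold the geometries fixed and vary only that. The barrier in electronic energy above the reactant at its lowest located minimum in the gas phase, always with the saddle point and the minima on both sides as optimised at B3LYP-D3(BJ)/def2-SVP, comes to 21.3 kcal/mol at B3LYP-D3(BJ)/def2-SVP, 22.3 kcal/mol at M06-2X/6-311+G(d,p), 20.1 kcal/mol at PBE0-D3(BJ)/def2-TZVP, 22.7 kcal/mol at ωB97X-D/def2-SVP and 20.2 kcal/mol at ωB97M-V/def2-TZVP. Taken one at a time, in electronic energy in the gas phase, the change from B3LYP-D3(BJ)/def2-SVP to M06-2X/6-311+G(d,p)//B3LYP-D3(BJ)/def2-SVP raises the barrier, counted from the reactant at its lowest located minimum, by 1.1 kcal/mol. Next, in electronic energy in the gas phase, the change from B3LYP-D3(BJ)/def2-SVP to PBE0-D3(BJ)/def2-TZVP//B3LYP-D3(BJ)/def2-SVP lowers the barrier, counted from the reactant at its lowest located minimum, by 1.2 kcal/mol. Finally, in electronic energy in the gas phase, the change from B3LYP-D3(BJ)/def2-SVP to ωB97X-D/def2-SVP//B3LYP-D3(BJ)/def2-SVP raises the barrier, counted from the reactant at its lowest located minimum, by 1.5 kcal/mol.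

So a quoted barrier needs its kind of energy and its method named beside it. That leaves the place where the step leads.

The step ends with a reaction energy of -1.9 kcal/mol in electronic energy between the minima at the two ends of the path at ωB97M-V/def2-TZVP//B3LYP-D3(BJ)/def2-SVP in the gas phase. The calculation also holds a reaction energy of 4.0 kcal/mol in electronic energy between the minima at the two ends of the path at B3LYP-D3(BJ)/def2-SVP in the gas phase. Beside these stands a reaction energy of -2.0 kcal/mol in electronic energy between the separate, relaxed molecules of the two sides at ωB97M-V/def2-TZVP//B3LYP-D3(BJ)/def2-SVP in the gas phase. The blind forecast of -4.0 kcal/mol for the reaction energy in electronic energy between the separate, relaxed molecules of the two sides at ωB97M-V/def2-TZVP//B3LYP-D3(BJ)/def2-SVP in the gas phase was 2.0 kcal/mol too low, which counts as a hit.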